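Which bonds have to be made and broken between the labelled atoms in `C/[N:6]=[C:8](\c1ccc(-c2ccccc2F)cc1)[N:3]=[N+:4]=[N-:1]>>C[n:6]1[c:8](-c2ccc(-c3ccccc3F)cc2)[n:3][n:4][n:1]1`?

The step drawn here, read from left to right, is an azide-tetrazole ring closure.

Start with N6-N1, the bond that has to be made: it forms between the imine nitrogen N6 and N1, the terminal nitrogen of the azide. No bond breaks, and reactant and product are isomers. The reactant `C/[N:6]=[C:8](/[N:3]=[N+:4]=[N-:1])c1ccc(-c2ccccc2F)cc1` has a carbon-nitrogen double bond, N6-C8, and C8 also holds the azide chain of three nitrogens, N3, N4 and N1, bonded through N3. The formal charges of the reactant stand in that chain, plus on N4 and minus on N1. N1 has one neighbour in the reactant, N4, and has N6 as its second neighbour in the product. The product `C[n:6]1[n:1][n:4][n:3][c:8]1-c1ccc(-c2ccccc2F)cc1` has a ring of five atoms, N6, C8, N3, N4 and N1, and carries no formal charge. Written with alternating single and double bonds, that ring shows three further changes: N6-C8 drops to a single bond, C8-N3 rises to a double bond and N3-N4 drops to a single bond. N6 carries a methyl group. C8 carries a phenylene ring, and para to C8 on that ring stands an ortho-fluorophenyl group, with the fluorine on the carbon next to the bond between the two rings.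

The geometries are those optimised in the gas phase, and a solvent model enters by single-point energies on them; the barriers told here are electronic energies, all at B3LYP-D3(BJ)/def2-SVP; every barrier is taken from the reactant at its lowest located minimum. This step has a barrier of 13.0 kcal/mol in the gas phase and one of 12.4 kcal/mol in a conductor-like polarizable continuum model of acetonitrile, a shift of -0.6 kcal/mol with the change of medium. In the class as counted, 414 steps, the barrier shifts by a median of -1.2 kcal/mol, in eight of ten steps by -1.8 kcal/mol to -0.5 kcal/mol; this step belongs to those counted and lies within that span. If a further step of this class is in question, the estimate of the barrier in the conductor-like model of acetonitrile is the value in the gas phase less 1.2 kcal/mol; the margin that goes with the estimate is 0.7 kcal/mol, the span's greatest distance from the median; that margin is on the change of medium alone; at 0.7 kcal/mol the margin is over half of the median's 1.2 kcal/mol: the rule says which way the barrier shifts rather than how far. This step's barrier by the rule is 13.0 kcal/mol less 1.2 kcal/mol, which is 11.8 kcal/mol; in the conductor-like model of acetonitrile the calculation finds 12.4 kcal/mol, so that 0.6 kcal/mol lies between the two, inside the margin; with nothing taken off the gap would be the same, 0.6 kcal/mol.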